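Question: in the step `C[C:9]#[N+:3][C-:5](c1ccccc1F)[CH:7]=[CH2:2]>>C[C:9]1=[N:3][C:5](c2ccccc2F)=[CH:7][CH2:2]1`, which bonds change between which atoms, and what barrier do two kinds of calculation give for it?

The step drawn here, read from left to right, is a 1,5-electrocyclisation of a C-vinyl nitrile ylide.

The one new bond that has to be made is C9-C2, between the nitrile carbon and the terminal carbon of the vinyl group. No bond has to be broken outright. Three drawn bonds change their order: C9-N3 goes from a triple bond to a double bond, C7-C2 drops to a single bond, and C5-C7 rises to a double bond.

In the reactant the five atoms form an open chain that runs from C9 through N3 and C5 to C7 and C2. C9 bears a methyl group and is joined to N3 by the triple bond. N3 carries the formal positive charge and has C9 and C5 as its two neighbours. C5 carries the formal negative charge and bears no hydrogen; its substituent is a phenyl ring with a fluorine on the ring carbon next to the point of attachment. C7 bears one hydrogen, and C2 is a methylene end with two hydrogens.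

The new bond joins the two ends of that chain and closes a five-membered ring of C9, N3, C5, C7 and C2. The product is neutral, with the formal charges gone. In it C9 bears the methyl group and C2 as a new neighbour, C5 keeps the fluorinated phenyl ring, and C2 is a ring methylene.

Barriers from the reactant at its lowest located minimum, in electronic energy, in the gas phase, on geometries optimised at B3LYP-D3(BJ)/def2-SVP.

This step's barrier is 10.5 kcal/mol at B3LYP-D3(BJ)/def2-SVP and 8.4 kcal/mol at ωB97M-V/def2-TZVP: it moves by -2.1 kcal/mol.

For that change the class's median is -2.7 kcal/mol over 39 steps computed alike; eight of ten lie between -3.3 kcal/mol and -2.3 kcal/mol; this step lies over the upper end of that span.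

Add the class's median to a barrier at B3LYP-D3(BJ)/def2-SVP: in eight of ten or more of these steps the sum lay within 0.6 kcal/mol of the barrier at ωB97M-V/def2-TZVP; on a next step of the class allow for as much.

This step's own sum, 7.8 kcal/mol, misses its barrier at ωB97M-V/def2-TZVP by 0.6 kcal/mol: within the allowance; that allowance is the span's longer side: a step can lie beyond the nearer end of the span and within the allowance; taken as it is, the barrier at B3LYP-D3(BJ)/def2-SVP misses that at ωB97M-V/def2-TZVP by 2.1 kcal/mol; this step is itself among the 39 steps counted.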